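Let us put on the board what the forecaster could see, and what it could not. It had the drawn reactant `[H]/N=[C:1](C)/[N:6]=[N:2]\[O:5]C`, the two products `[H]/N=[C:1](\C)[O:5]C` and `[N:2]#[N:6]`, the list of bonds that change, and the method. It had no energy, no length and no bond order from any calculation.

We read the drawing ourselves to begin with. C1 carries a methyl group and an imino nitrogen, and it is bonded to N6. N6 is double-bonded to N2, and N2 is bonded to O5, which carries its own methyl group. In the products O5 sits on C1 and the two nitrogens have left as dinitrogen. C1-O5 forms. C1-N6 breaks and O5-N2 breaks. The reacting atoms C1, N6, N2 and O5 form a ring of four atoms at the transition state.

Now the reasoning from the structures alone. The forecaster reasoned that the imino nitrogen would push electron density toward C1 as the bond to N6 loosens. It reasoned that the lone pair of the methoxy oxygen would reach for that carbon, and that the nitrogen-oxygen fragment would be partly detached while the new carbon-oxygen bond was still long. The bond from oxygen to nitrogen was expected to be stretched beyond a normal single bond but not cleaved. For the barrier, the forecaster argued that the gas phase would offer no help for charge separation. The forecaster thought that the push of the imino nitrogen and the pull of the emerging triple bond should keep the cost below that of an unassisted shift through four centres. On the position of the saddle point, the forecaster judged that cleavage and formation would be balanced, and that the driving force would pull the saddle only slightly toward the reactant side.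

We turn to the optimised saddle point, and we take the new bond as our starting question. In the product we find C1-O5 at 1.35 Å at the product end of the path. On the way there, the saddle point has C1-O5 at 2.09 Å at the transition state. The forecast of 2.05 Å for C1-O5 came out 0.04 Å too short, which counts as a hit.

Next we look at the oxygen's old partner. The starting structure shows O5-N2 at 1.41 Å at the reactant end of the path, and at the top of the path we find O5-N2 at 1.96 Å at the transition state. On this distance, the forecast of 1.75 Å for O5-N2 came out 0.21 Å too short.

The third bond of the ring goes from C1-N6 at 1.44 Å at the reactant end of the path to C1-N6 at 1.75 Å at the transition state. The motion across the saddle is marked by a single imaginary frequency of 608i cm-1, and of the stretching of the three forming and breaking bonds in the imaginary mode, C1-N6 makes up 57%.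

How high is the climb? A word on conventions: barriers are counted from the minimum at the reactant end of the path; unless something else is named they are given in electronic energy, in the gas phase, at ωB97M-V/def2-TZVP//B3LYP-D3(BJ)/def2-SVP. We write all three methods side by side: on the geometries optimised at B3LYP-D3(BJ)/def2-SVP, the saddle point's and those of the minima on both sides, the barrier in electronic energy above the minimum at the reactant end of the path in the gas phase comes to 29.1 kcal/mol at B3LYP-D3(BJ)/def2-SVP, 34.4 kcal/mol at M06-2X/def2-TZVP and 32.7 kcal/mol at ωB97M-V/def2-TZVP. The value that we keep on the board is a barrier of 32.7 kcal/mol in electronic energy above the minimum at the reactant end of the path at ωB97M-V/def2-TZVP//B3LYP-D3(BJ)/def2-SVP in the gas phase. The blind forecast of 35.0 kcal/mol for the barrier in electronic energy above the minimum at the reactant end of the path at ωB97M-V/def2-TZVP//B3LYP-D3(BJ)/def2-SVP in the gas phase came out 2.3 kcal/mol too high.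

What remains is how far along the path the saddle point lies, and for that we need bond orders. Here the charges are IAO charges and the bond orders are of Wiberg's kind, in the IAO basis, at B3LYP-D3(BJ)/def2-SVP. For the new bond, C1-O5 has made 27% of its change in bond order at the transition state. For the two old ones, C1-N6 has made 46% of its change in bond order, and O5-N2 has made 60% of its change in bond order. By this measure cleavage runs ahead of formation, whereas the forecaster had expected the two to be balanced. We also note that on average the three forming and breaking bonds stand at 44% of their change in bond order. As to where that places the saddle, the blind forecast that the transition state would be central holds: the transition state is central.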